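Start with what is attached to the reacting atoms in `Clc1ccc([C:7]#[N+:5][S-:9])cc1.CS[CH:4]=[CH2:2]>>CS[C@@H:4]1[C:7](c2ccc(Cl)cc2)=[N:5][S:9][CH2:2]1`. As drawn, from left to right, this step is a 1,3-dipolar cycloaddition of a nitrile sulfide to an alkene. In the left-hand molecule, `Clc1ccc([C:7]#[N+:5][S-:9])cc1`, a para-chlorophenyl ring is bonded to C7, and the remaining bonds of C7 are the triple bond to N5. N5 carries a formal plus charge and is bonded to a terminal sulfur, S9, which carries a formal minus charge. S9 has N5 as its single neighbour, and the two formal charges cancel, leaving the molecule neutral overall.

The partner, `CS[CH:4]=[CH2:2]`, is methyl vinyl sulfide, and it carries no formal charges. C4 bears one hydrogen and the sulfur of a methylsulfanyl group, and it is double-bonded to C2. C2 is a methylene end with two hydrogens. The sulfur on C4 is a different atom from S9, and it has the same two neighbours on both sides of the arrow: C4 and the methyl carbon.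

Two bonds form in this step. C7-C4 is a new carbon-carbon bond: it links the carbon bearing the aryl ring to the carbon bearing the methylsulfanyl group. S9-C2 is a new carbon-sulfur bond: it links the terminal sulfur to the methylene end. C4-C2 drops to a single bond. C7-N5 is drawn as a triple bond on the left and as a double bond on the right.

The product, `CS[C@H:4]1[CH2:2][S:9][N:5]=[C:7]1c1ccc(Cl)cc1`, has a new five-membered ring made up of C4, C7, N5, S9 and C2, and it carries no formal charges. C7 now bears the aryl ring and a double bond to N5, and C4 is a ring carbon with its hydrogen and methylsulfanyl group, drawn with one configuration. B3LYP-D3(BJ)/def2-SVP for energies, geometries and harmonic frequencies alike, ideal gases at 298.15 K and 1 atm each; in this class two molecules meet at the saddle point, and barriers count from the separated molecules. The Gibbs free energy of activation is the electronic barrier plus the changes in zero-point energy and thermal enthalpy, plus the entropy term, which is minus the temperature times the change in entropy. In electronic energy 5.7 kcal/mol, in free energy 19.2 kcal/mol: this reaction's correction comes to +13.5 kcal/mol. The entropy term alone comes to +13.0 kcal/mol: at the saddle point two molecules move as one unit, and free motion has turned into vibration. Four in five of 491 counted reactions of the class show a correction from +12.2 kcal/mol to +14.8 kcal/mol, median +13.3 kcal/mol; here it lies inside that range. Among these reactions a correction of +13.3 kcal/mol brought the electronic barrier to the one in free energy, within a margin of 1.5 kcal/mol, in at least four cases in five. Here: 5.7 kcal/mol plus 13.3 kcal/mol makes 19.0 kcal/mol, against 19.2 kcal/mol computed: 0.2 kcal/mol apart, inside the margin.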